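`F/[CH:9]=[CH:5]/[CH:7]=[CH2:1].C=CC(=O)[CH:6]=[CH2:2]`

Fluorine sits on C9, one end of the diene, and a carbonyl group sits on C6, one alkene carbon of the other reactant; the carbons that pair with these two partners' opposite ends, C1 and C2, are unsubstituted methylene ends. The reaction as drawn is `F/[CH:9]=[CH:5]/[CH:7]=[CH2:1].C=CC(=O)[CH:6]=[CH2:2]>>C=CC(=O)[C@@H:6]1[CH2:1][CH:7]=[CH:5][C@@H:9](F)[CH2:2]1`. As drawn, from left to right, this step is a Diels-Alder reaction. The diene `[CH2:1]=[CH:7]/[CH:5]=[CH:9]/F` is an open chain of four carbons, C9, C5, C7 and C1, with the double bonds C5-C9 and C1-C7 joined through the single bond C7-C5. The other reactant, `C=CC(=O)[CH:6]=[CH2:2]`, is a ketone whose carbonyl carbon carries two vinyl groups; the reacting one is C6-C2. The product `C=CC(=O)[C@@H:6]1[CH2:1][CH:7]=[CH:5][C@@H:9](F)[CH2:2]1` is a cyclohexene, and its six-membered ring runs C6, C1, C7, C5, C9, C2 and back to C6. On the product side, C1-C6 and C9-C2 are the new bonds. C1-C7, C5-C9 and C6-C2 each drops to a single bond, and C7-C5 rises to a double bond. In the product, C9 carries fluorine and one hydrogen, while C6 carries one hydrogen and the acyl group, whose carbonyl carbon bears a vinyl group. The methylene carbon C2 links C6 and C9 in the ring, and both of these carbons are drawn as stereocentres. The geometries come from B3LYP-D3(BJ)/def2-SVP and stay the same at both levels; electronic energies in the gas phase are used throughout; each reaction energy is taken between the separate, relaxed molecules of the two sides. This step's reaction energy is -39.3 kcal/mol at B3LYP/def2-SVP and -46.8 kcal/mol at B3LYP-D3(BJ)/def2-SVP, a shift of -7.5 kcal/mol. For this class (4,069 counted steps), the shift has a median of -9.3 kcal/mol, eight of ten from -11.3 kcal/mol to -7.7 kcal/mol; this step, one of those counted, lies over that span. With a further step of this class in hand, the estimate of the reaction energy at B3LYP-D3(BJ)/def2-SVP is the value at B3LYP/def2-SVP less 9.3 kcal/mol, give or take 2.0 kcal/mol, that span's farthest reach from its median; such a margin covers the move from one level to the other and says nothing of the error left at the second. Worked on this step, -39.3 kcal/mol less 9.3 kcal/mol makes -48.6 kcal/mol, where B3LYP-D3(BJ)/def2-SVP gives -46.8 kcal/mol; the two values lie 1.8 kcal/mol apart, inside the margin; a step beyond the span's end nearer the median can still lie inside the margin, which is the span's longer side.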